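`CC(C)(C)Oc1cccc[c:6]1-[c:7]1[n:3][o:5][c:2](=O)[o:8]1`

Read as drawn, the substrate is a benzene ring with two neighbouring substituents. The ring carbon C6 carries C7 of a five-membered ring, and the carbon next to C6 carries a tert-butoxy group through its oxygen. In the five-membered ring, N3 sits between C7 and O5, O8 sits between C7 and C2, and C2 carries a carbonyl oxygen. The step is drawn as `CC(C)(C)Oc1cccc[c:6]1-[c:7]1[n:3][o:5][c:2](=O)[o:8]1>>CC(C)(C)Oc1cccc[c:6]1[N:3]=[C:7]=[O:8].O=[C:2]=[O:5]`. As drawn, from left to right, this step is a loss of carbon dioxide from a dioxazolone to an isocyanate (the Lossen type). On the drawn structures, C6-N3 forms, while C6-C7, N3-O5 and C2-O8 break. C7 stays bound to N3 and O8, and C2 leaves with O5 and its carbonyl oxygen as carbon dioxide.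

From the structures one would expect the weak N3-O5 bond and the release of carbon dioxide to drive the step. The forecaster reasoned that N3-O5 and C2-O8 should stretch first and that C6 should leave C7 only later. The electron-deficient N3 would then take up C6 from C7. The forecaster pictured one saddle point with a first stage of ring cleavage and a second stage of aryl migration. That transition state should be central, with N3-O5 largely broken and the aryl shift barely begun. The forecaster judged the barrier from the price of cleaving the nitrogen-oxygen bond. The tert-butoxy group should make the aryl carbon electron-rich and should lower that price somewhat.

For the energies that follow, barriers are counted from the minimum at the reactant end of the path; unless something else is named they are given in electronic energy, in the gas phase, at B3LYP-D3(BJ)/def2-SVP. Throughout, by bond order is meant the Wiberg bond order in the IAO basis.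

The atoms to watch on the climb are N3, O5, C2 and O8 in the ring, with C6 beside them. 24% into the stretch of the path in which the bonds change, the electronic energy at B3LYP-D3(BJ)/def2-SVP in the gas phase stands at 34.7 kcal/mol above the minimum at the reactant end of the path; C6-N3 is 2.23 Å long (bond order 0.09), C6-C7 is 1.51 Å long (0.91), N3-O5 is 1.81 Å long (0.55), C2-O8 is 1.91 Å long (0.39).

Where on this stretch does the transition state lie? The transition state comes at 32% of the stretch of the path in which the bonds change. The blind forecast that the transition state would be central holds: the four forming and breaking bonds have made 44% of their change in bond order at the transition state, on average: by that measure (under 40% early, over 60% late) it is central; where it lies on the way, in per cent of the stretch, is another measure.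

For the saddle point, the calculation gives a barrier of 41.6 kcal/mol in electronic energy above the minimum at the reactant end of the path at ωB97M-V/def2-TZVP//B3LYP-D3(BJ)/def2-SVP in the gas phase. Beside it stands a barrier of 37.5 kcal/mol in electronic energy above the minimum at the reactant end of the path at B3LYP-D3(BJ)/def2-SVP in the gas phase. The blind forecast of 31.0 kcal/mol for the barrier in electronic energy above the minimum at the reactant end of the path at B3LYP-D3(BJ)/def2-SVP in the gas phase lies 6.5 kcal/mol under the calculated value.

The bonds to read now are C6-N3 and C6-C7, the two at the aryl carbon. 49% into the stretch of the path in which the bonds change, the electronic energy at B3LYP-D3(BJ)/def2-SVP in the gas phase stands at 28.8 kcal/mol above the minimum at the reactant end of the path; C6-N3 is 1.90 Å long (bond order 0.45), C6-C7 is 1.57 Å long (0.69), N3-O5 is 2.24 Å long (0.07), C2-O8 is 2.27 Å long (0.08). At 49% of that stretch the path is not yet at its end: the energy there lies 80.8 kcal/mol above the minimum at the product end of the path. The calculation gives a reaction energy of -52.0 kcal/mol in electronic energy between the minima at the two ends of the path at B3LYP-D3(BJ)/def2-SVP in the gas phase.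

Do the bonds change together or one after the other? The blind forecast that C2-O8 would change before C6-C7 along the path holds: along the path C6-C7 lags behind C2-O8. For the nitrogen-oxygen bond, along the path N3-O5 changes before C6-C7. On the scale of the stretch, C2-O8 reaches half of its change at 19% of the stretch of the path in which the bonds change, and C6-C7 reaches half of its change at 59% of that stretch.

And the shape of the path as a whole? The blind forecast that the path would run in two stages does not hold: the path runs in one stage.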